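Look first at the carbons that will react, and at what hangs on each of them. Take the methoxy member as your drawing: `CO[c:6]1o[cH:7][cH:3][cH:2]1.N#C/[CH:1]=[CH:8]\C#N>>CO[C@:6]12O[C@H:7]([CH:3]=[CH:2]1)[C@@H:8](C#N)[C@H:1]2C#N`. On one side stands the furan `CO[c:6]1[cH:2][cH:3][cH:7]o1`, a five-membered ring with its oxygen between C6 and C7. C6 carries the methoxy group and C7 carries a hydrogen. On the other side stands the alkene `N#C/[CH:1]=[CH:8]\C#N`, and each of its carbons, C1 and C8, carries one cyano group and one hydrogen.

Which bonds change? Two bonds form, C6-C1 and C7-C8, and no bond breaks. The reacting atoms C6, C2, C3, C7, C8 and C1 form a ring of six atoms at the transition state. C2-C3 rises to a double bond. C6-C2 drops to a single bond, C3-C7 drops to a single bond and C1-C8 drops to a single bond. Now read the product, `CO[C@@:6]12[CH:2]=[CH:3][C@@H:7](O1)[C@@H:8](C#N)[C@H:1]2C#N`. The oxygen is still bonded to C6 and to C7, and it bridges the new ring. C6 now has four neighbours: the oxygen, C2, C1 and the methoxy group. C7 has the oxygen, C3, C8 and its hydrogen. C1 and C8 each keep their cyano group.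

What differs from member to member? Only the group on C6, and that carbon is itself one end of a new bond. Keep your finger on C6 as you read on. You can sort the six by the atom that joins the group to the ring. Oxygen does this in the methoxy member, and sulfur does it in the methylthio member, `CSc1ccco1`. Nitrogen does it in the acetamido member, `CC(=O)Nc1ccco1`, and that nitrogen also bears a carbonyl group. Carbon does it in the ethyl member, `CCc1ccco1`. The remaining pair puts a halogen straight on the ring: the chloro member, `Clc1ccco1`, and the bromo member, `Brc1ccco1`.

How would you rank the barriers from those drawings alone? The forecaster reasoned that the furan would be the electron-rich partner and that the two cyano groups would make the alkene electron-poor. It reasoned that groups feeding electron density into the ring should bring the transition state down, and that groups pulling density out should push the barrier up. The forecaster expected that the methoxy group would be the strongest donor and give the lowest barrier. The forecaster expected that the acetamido member would come next, with a nitrogen lone pair partly tied up by the carbonyl and a larger group at the forming bond. The forecaster judged that the methylthio member would come after it, with a sulfur lone pair that should overlap less well with the ring. The forecaster thought that the ethyl group would come after that, as a weak donor. The forecaster reasoned that the two halogens would withdraw electrons and sit highest, and that bromo would lie just below chloro.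

Time to put energies on the six. The level is ωB97M-V/def2-TZVP//B3LYP-D3(BJ)/def2-SVP in the gas phase and the energies are given in electronic energy, unless something else is named; a barrier is counted from the separated molecules. Each member's transition state is the exo one; the endo paths are not compared here. The sequence of barriers: the blind forecast that the barriers would rise in the order the methoxy member, the acetamido member, the methylthio member, the ethyl member, the bromo member and the chloro member does not hold: in rising order of the barrier in electronic energy above the separated molecules at ωB97M-V/def2-TZVP//B3LYP-D3(BJ)/def2-SVP in the gas phase: the acetamido member, 9.3 kcal/mol; the methoxy member, 12.6 kcal/mol; the ethyl member, 14.1 kcal/mol; the methylthio member, 15.8 kcal/mol; the chloro member, 17.8 kcal/mol, and the bromo member, 18.0 kcal/mol, about the same. Across the series the calculation spans a range of 8.7 kcal/mol between the lowest and the highest value of the barrier in electronic energy above the separated molecules at ωB97M-V/def2-TZVP//B3LYP-D3(BJ)/def2-SVP in the gas phase in the series.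

What else moves from member to member? Ask about one quantity at a time, beginning with the two bonds that form. Bond orders are Wiberg bond orders in the IAO basis and charges are IAO charges, at B3LYP-D3(BJ)/def2-SVP. For the groups joined through nitrogen, sulfur and oxygen, the optimised structures have C6-C1 at 2.48 Å and C7-C8 at 1.82 Å at the transition state of the acetamido member, C6-C1 at 2.45 Å and C7-C8 at 1.84 Å at the transition state of the methylthio member and C6-C1 at 2.44 Å and C7-C8 at 1.87 Å at the transition state of the methoxy member. For the groups joined through carbon or a halogen, you find C6-C1 at 2.20 Å and C7-C8 at 2.00 Å at the transition state of the ethyl member, C6-C1 at 2.18 Å and C7-C8 at 2.04 Å at the transition state of the chloro member and C6-C1 at 2.18 Å and C7-C8 at 2.03 Å at the transition state of the bromo member. The transition state is central in all six members. At the transition state of the acetamido member, C7-C8 is further along than C6-C1, and C7-C8 is further along than C6-C1 at the transition state of the methoxy member. C7-C8 is further along than C6-C1 at the transition state of the methylthio member.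

Does the C6-C1 distance at the transition state go along with the barrier here?

Among the six members, in nine of the ten pairs that differ in both, the lower barrier in electronic energy above the separated molecules at ωB97M-V/def2-TZVP//B3LYP-D3(BJ)/def2-SVP in the gas phase goes with the longer C6-C1 distance at the transition state, in the other one with the shorter; in four further pairs the barrier differs though that distance does not.

Now turn to the charges, and begin on the alkene side. The acetamido member carries -0.29 e on C1 at the transition state of the acetamido member and -0.14 e on C8. In the bromo member you read -0.20 e on C1 at the transition state of the bromo member and -0.18 e on C8. Back to the carbon under your finger: in rising order of the charge on C6 at the transition state: the methylthio member, 0.10 e, and the bromo member, 0.12 e, about the same; the chloro member, 0.17 e; the ethyl member, 0.24 e; the acetamido member, 0.34 e; the methoxy member, 0.43 e.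

Does the charge on C6 at the transition state go along with the barrier here?

Among the six members, in eleven of the thirteen pairs that differ in both, the lower barrier in electronic energy above the separated molecules at ωB97M-V/def2-TZVP//B3LYP-D3(BJ)/def2-SVP in the gas phase goes with the more positive charge on C6 at the transition state, in the other two with the less positive; in one further pair the barrier differs though that charge does not.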